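The bonds to be made in `FC(F)(F)[C:7]#[N+:6][S-:2].c1coc([CH:5]=[O:3])n1>>FC(F)(F)[C:7]1=[N:6][S:2][O:3][C@H:5]1c1ncco1` are C7-C5 and S2-O3. C5-O3 drops to a single bond, C7-N6 drops from a triple to a double bond, and no bond breaks outright.

The step drawn here, read from left to right, is a 1,3-dipolar cycloaddition of a nitrile sulfide to a carbonyl group. This way round is one of two ways in which these two partners could add; calculation alone does not settle which way such partners take in an experiment.

The nitrile sulfide, `FC(F)(F)[C:7]#[N+:6][S-:2]`, is a chain of C7, N6 and S2, with a formal positive charge on N6 and a formal negative charge on S2. C7 bears the trifluoromethyl group. The carbonyl compound, `c1coc([CH:5]=[O:3])n1`, has O3 doubly bonded to C5, and C5 carries one hydrogen and a five-membered ring with one nitrogen and one oxygen in it. C7 and S2 are the two ends of the chain, and C5 and O3 are the two ends of the carbonyl group, so C7 meets C5 and S2 meets O3. N6 stands between C7 and S2 and gains no new neighbour.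

The product, `FC(F)(F)[C:7]1=[N:6][S:2][O:3][C@H:5]1c1ncco1`, carries no formal charges and holds two five-membered rings. Its new ring runs from C7 through N6, S2, O3 and C5 back to C7. C5 goes from three neighbours to four: O3, C7, its hydrogen and the ring carbon. C7 goes from two neighbours to three, and S2 from one to two. The trifluoromethyl group stays on C7, and the ring with nitrogen and oxygen stays on C5.

One convention applies from here on: the setting, unless another is named: electronic energy, B3LYP-D3(BJ)/def2-SVP, the gas phase, with a barrier measured from the complex of the two partners. As for the bonds, the bond orders are of Wiberg's kind, in the IAO basis.

Take C7-C5 and S2-O3 on the way up: at 26% of the stretch of the path in which the bonds change, the electronic energy at B3LYP-D3(BJ)/def2-SVP in the gas phase is 13.4 kcal/mol above the complex of the two partners, with C7-C5 at 2.32 Å (bond order 0.15), S2-O3 at 2.61 Å (0.11).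

Where does the transition state lie? The transition state lies at 50% of the stretch of the path in which the bonds change.

How high is it? The calculation gives a barrier that comes to 17.8 kcal/mol in electronic energy above the complex of the two partners at B3LYP-D3(BJ)/def2-SVP in the gas phase. Right beside it stands a barrier that comes to 18.7 kcal/mol in electronic energy above the complex of the two partners at ωB97M-V/def2-TZVP//B3LYP-D3(BJ)/def2-SVP in the gas phase.

How far have the two forming bonds changed at that point? At the transition state the two forming bonds stand, on average, at 39% of their change in bond order; under 40% counts as early and over 60% as late, so it is early; the per cent of the stretch measures something else, the place on the way.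

Along the path the bonds change in one stage.

On the descent, C7-C5 and S2-O3 are again the bonds to read: at 74% of the stretch of the path in which the bonds change, the electronic energy at B3LYP-D3(BJ)/def2-SVP in the gas phase is 9.0 kcal/mol above the complex of the two partners, with C7-C5 at 1.69 Å (bond order 0.80), S2-O3 at 2.20 Å (0.59).

From the point at 74% of that stretch the energy has 22.3 kcal/mol yet to fall to the minimum at the product end of the path. The step as a whole carries a -13.3 kcal/mol reaction energy in electronic energy between the minima at the two ends of the path at B3LYP-D3(BJ)/def2-SVP in the gas phase. With the geometries unchanged, a better level, ωB97M-V/def2-TZVP, gives this step a reaction energy of -28.3 kcal/mol.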